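`COC(=O)[C@@:2]12[C@@H](C(F)(F)C(F)(F)F)C[C@@H:6]([CH:7]=[CH:3]1)[O:9][C:8]2=O`

C2-C8 and C6-O9 are the two bonds that have to break in `COC(=O)[C@@:2]12[C@@H](C(F)(F)C(F)(F)F)C[C@@H:6]([CH:7]=[CH:3]1)[O:9][C:8]2=O>>COC(=O)[C:2]1=[CH:3][CH:7]=[CH:6]C[C@@H]1C(F)(F)C(F)(F)F.O=[C:8]=[O:9]`. The step drawn here, read from left to right, is a retro-Diels-Alder loss of carbon dioxide from the bicyclic adduct of a 2-pyrone and an alkene.

The reactant is a bridged bicyclic lactone built on a six-membered carbocycle. C2 and C6 are its bridgehead carbons, and three bridges of two atoms each link them. One bridge is the alkene, C3 and C7, each with one hydrogen, with C3 on C2 and C7 on C6. Another is the lactone unit: C8, which carries the carbonyl oxygen and is bonded to C2, and the ring oxygen O9, which is bonded to C8 and C6. The remaining bridge runs from C2 through a ring carbon bearing one hydrogen and the pentafluoroethyl group to a methylene carbon on C6. C2 has no hydrogen; its fourth substituent is the methyl ester group. C6 carries one hydrogen. No bond between separate atoms has to form: the changes beside the two breaks lie in bonds already there. When C2-C8 and C6-O9 break, C8 and O9 leave with the carbonyl oxygen as carbon dioxide, and O9-C8 rises to a double bond. In the ring left behind, C2-C3 rises to a double bond, C7-C6 rises to a double bond, and C3-C7 drops to a single bond. The product is a conjugated cyclohexadiene: C2, now an alkene carbon, bears the methyl ester group, and C6 bears one hydrogen and no oxygen.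

Barriers from the reactant at its lowest located minimum, in electronic energy, in the gas phase, on geometries optimised at B3LYP-D3(BJ)/def2-SVP. -1.9 kcal/mol: by so much this step's barrier moves from B3LYP-D3(BJ)/def2-SVP, 29.2 kcal/mol, to B3LYP-D3(BJ)/def2-TZVP, 27.3 kcal/mol. That move has a median of -2.4 kcal/mol in its class (244 steps computed alike) and runs from -3.0 kcal/mol to -1.9 kcal/mol in eight of ten: this step lies at the upper edge of that span. Take the barrier at B3LYP-D3(BJ)/def2-SVP of a next step computed alike and add the median of its class; the barrier at B3LYP-D3(BJ)/def2-TZVP should lie within 0.6 kcal/mol of that: of the steps counted, eight of ten or more bear that out. If nothing is added, this step's barrier at B3LYP-D3(BJ)/def2-SVP is 1.9 kcal/mol off the one at B3LYP-D3(BJ)/def2-TZVP; the class's median added gives a sum of 26.8 kcal/mol, 0.5 kcal/mol away: within the allowance. This step is one of the 244 steps counted. This step's barrier is better taken from ωB97M-V/def2-TZVP, which on the same geometries gives 35.9 kcal/mol.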